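Bonds to sort out in `C=[CH:2][C:6](N)=O.C[CH:5]=[C:3](O)O>>C=[CH:2][CH:5](C)[C:3](O)(O)[C:6](N)=O`: C3-C6 and C5-C2 have to form, C6-C2 has to break, and C3-C5 drops to a single bond. The steps classed with this one are steps that start from two molecules, taken from a public data set and computed anew; they share one pattern of bonds with it: two carbon-carbon bonds form, a carbon-carbon bond breaks and a carbon-carbon double bond becomes a single bond. Of a structure only the changing bonds, and which of them have an atom in common, decide on membership; 10 non-hydrogen atoms is the largest member's size.

One molecule, `C=[CH:2][C:6](N)=O`, is acrylamide, a three-carbon chain. C2 is its middle carbon: it carries one hydrogen, is double-bonded to a methylene end and is singly bonded to C6. C6 is the amide carbon, with a carbonyl oxygen and an amino group on it. The other molecule, `C[CH:5]=[C:3](O)O`, is an alkene with both hydroxyl groups on one end: C3 bears the two hydroxyl groups and is double-bonded to C5, and C5 bears one hydrogen and a methyl group. Neither molecule has a ring as drawn, and neither carries a charge. C2 and C6 are neighbours in one molecule, C3 and C5 are neighbours in the other, and the new partners cross between them: C6 goes with C3, C2 goes with C5. At the saddle point the reacting atoms C2, C6, C3 and C5 make a ring of four atoms. The product `C=[CH:2][CH:5](C)[C:3](O)(O)[C:6](N)=O` is an open chain with C2, C5, C3 and C6 in a row. C3 now bears its two hydroxyl groups, C5 and the amide carbon C6. C5 now bears its hydrogen, its methyl group, C3 and C2, which makes a vinyl group on C5.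

Both barriers count from the separated molecules, at B3LYP-D3(BJ)/def2-SVP, with geometries and harmonic frequencies of that level, as ideal gases at 298.15 K and 1 atm each; in this class two molecules meet at the saddle point. To reach a free energy of activation the electronic barrier is corrected for zero-point energy, for thermal enthalpy and, through minus the temperature times its change, for entropy. The electronic barrier of this step, 67.8 kcal/mol, becomes 83.1 kcal/mol in free energy: the correction amounts to +15.3 kcal/mol. Taken alone the entropy term amounts to +16.2 kcal/mol; joining two freely moving molecules into one unit at the saddle point trades translation and rotation for vibration. In the 186 steps counted for this class the median correction is +13.8 kcal/mol, four in five from +12.2 kcal/mol to +15.2 kcal/mol; this step's correction lies over that range. For a further step of the class: its electronic barrier plus 13.8 kcal/mol, margin 1.6 kcal/mol: enough in at least four of five counted steps. For this step the sum is 81.6 kcal/mol, the computed barrier 83.1 kcal/mol: a gap of 1.5 kcal/mol, inside the margin; the margin is the longer of that range's two sides from the median, so a step beyond the end nearer the median can still lie inside it.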